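As drawn in `Brc1ccc([C:2](=[O:8])[N-:5][N+:9]#[C:4]c2ccccc2)cc1>>Brc1ccc(-[c:2]2[o:8][c:4](-c3ccccc3)[n:9][n:5]2)cc1`, a para-bromophenyl group sits on the carbonyl carbon C2 and a phenyl group sits on C4. The reactant is an open chain, neutral overall, that runs from O8 through C2, N5 and N9 to C4. N5, the neighbour of the carbonyl carbon, carries a formal negative charge. N9, the neighbour of C4, carries a formal positive charge. Neither nitrogen bears a hydrogen or any other substituent. C2 holds a double bond to O8, and the oxygen has no other partner. C4 is joined to N9 by a triple bond, and its one further bond goes to the phenyl group. The two atoms that react with each other are the ends of this chain, O8 at one and C4 at the other.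

In the single step drawn, C4-O8 forms and closes the chain on itself, and no bond breaks. In the same step, C2-O8 drops to a single bond, N5-C2 rises to a double bond, and C4-N9 goes from a triple bond to a double bond. The product contains a new five-membered ring of one oxygen, two nitrogens and two carbons, and it carries no formal charges. O8 now bears both C2 and C4.

36 reactions that we have computed ourselves make up a card (a summary in numbers, counted over reactions of one class) of this reaction's class: each is, as drawn, a ring closure of an N-acyl nitrile imine to a 1,3,4-oxadiazole; without exception they start from a nitrile imine with a carbon-bound group on the nitrile carbon and an acyl, methoxycarbonyl, dimethylcarbamoyl or (methylthio)carbonyl group on the end nitrogen. Energies are electronic energies at ωB97M-V/def2-TZVP//B3LYP-D3(BJ)/def2-SVP in the gas phase; a barrier counts from the minimum at the reactant end of the path. The card's barriers: median 5.1 kcal/mol; eight in ten from 4.8 kcal/mol to 5.7 kcal/mol. For a member left out, the estimate by the others' median lies 0.4 kcal/mol from its calculated barrier on the mean; it comes within two kcal/mol for 100% of the members. The estimate for this reaction is 5.1 kcal/mol: the median of the members beside it. This reaction's barrier from the calculation itself is 5.3 kcal/mol. Against the card's middle eight tenths this barrier lies inside the span. 0.2 kcal/mol too low: so the estimate came out, a miss smaller than the card's mean error of 0.4 kcal/mol. At the saddle point, for C4-O8 the card's middle eight tenths run from 2.28 Å to 2.31 Å, the card's estimate is 2.30 Å, the calculated length 2.30 Å.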